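Bonds to make and break in `Cn1cc(Cl)[n:9][c:3]1[N:4]=[N+:6]=[N-:1]>>Cn1cc(Cl)[n:9]2[c:3]1[n:4][n:6][n:1]2`: N9-N1 is the new bond, and no bond is gone from the drawing. As drawn, from left to right, this step is an azide-tetrazole ring closure. Left side first. The reactant is an imidazole ring with a methyl group on one ring nitrogen, a chlorine on a ring carbon and an azide chain on another ring carbon. N9 is the second ring nitrogen and carries no substituent; it is bonded to C3 and to the chlorine-bearing carbon. C3 lies between N9 and the methyl-bearing nitrogen and holds the azide chain through N4. The chain runs N4, N6, N1, drawn with double bonds, a formal plus on N6 and a formal minus on N1. Right side next. The product is a bicycle of two fused five-membered rings, an imidazole and a tetrazole, and it is drawn with no formal charge on any atom. The new bond joins the terminal chain nitrogen N1 to the ring nitrogen N9, so a ring closes through N9, C3, N4, N6 and N1. N9-C3 is the edge shared by the two rings. C3-N4 gains double-bond character. One set of geometries, optimised at B3LYP-D3(BJ)/def2-SVP, serves both levels; by reaction energy is meant the difference between the reactant and the product, each at its lowest located minimum; electronic energies in the gas phase are used throughout. At B3LYP-D3(BJ)/def2-SVP this step's reaction energy is 15.2 kcal/mol; at ωB97M-V/def2-TZVP it is 9.5 kcal/mol; that is a shift of -5.7 kcal/mol. Over 401 counted steps of this class, shifts run from -6.2 kcal/mol to -5.1 kcal/mol in eight cases of ten, with a median of -5.7 kcal/mol; this step, one of those counted, lies inside that span. As to a further step of the class, the reaction energy at ωB97M-V/def2-TZVP is estimated as the one at B3LYP-D3(BJ)/def2-SVP less 5.7 kcal/mol, usually to within 0.6 kcal/mol, that span's farthest reach from its median; what the margin covers is the shift's spread among the counted steps, not the error of either level. On this step 15.2 kcal/mol less 5.7 kcal/mol gives 9.5 kcal/mol, which is the value computed at ωB97M-V/def2-TZVP to the tenth.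

How often such an estimate holds was counted on some computed cases of the class; for further cases it may hold less often.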